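`[H]/N=[C:1]1\[O:6][CH2:9]CC[CH2:7]1`

Student: When this ring gives off hydrogen, what happens to each bond on the way, and how high is the climb?

Start with the ring of six atoms in which everything takes place: H9, C9, O6, C1, C7 and H7, closed by the contact between the two hydrogen atoms. The reactant is `[H]/N=C1/CCCCO1`, written with labels as `[H]/N=[C:1]1\[O:6][CH2:9]CC[CH2:7]1`. C1 carries the imine nitrogen and is joined to the ring oxygen O6 on one side and to C7 on the other. O6 is joined to C9. H9 stands on C9 and H7 stands on C7. The remaining two methylene groups of the molecule link C9 to C7 on the far side and take no part in the bond changes.

Now read off the products, `[H][H]` and `N=[C:1]=[CH:7]CC[CH:9]=[O:6]`. H7-H9 forms, and that is the hydrogen molecule. C7-H7 breaks and C9-H9 breaks, which sets the two hydrogen atoms free. C1-O6 breaks, so the ring of the reactant opens into a chain. C9-O6 rises to a double bond and gives the aldehyde end, and C1-C7 rises to a double bond and gives the cumulated end with the nitrogen.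

That leaves several questions open. How high is the barrier? Where on the path does the transition state lie? Do the two bonds from carbon to hydrogen give way at the same stretch of the path, or one and then the other? And how many stages does the path have?

Two conventions are needed to follow the numbers. For the energies, barriers are counted from the minimum at the reactant end of the path; unless something else is named they are given in electronic energy, in the gas phase, at B3LYP-D3(BJ)/def2-SVP. For the bonds, bond orders are Wiberg bond orders in the IAO basis.

Walk from the reactant end toward the middle of the path and look at the four bonds that are made or broken: how close are the two hydrogen atoms, and what is left of the link between C1 and O6? The calculation gives a point there: 52% into the stretch of the path in which the bonds change, the electronic energy at B3LYP-D3(BJ)/def2-SVP in the gas phase stands at 81.0 kcal/mol above the minimum at the reactant end of the path; H7-H9 is 1.19 Å long (bond order 0.17), C7-H7 is 1.27 Å long (0.67), C1-O6 is 2.04 Å long (0.42), C9-H9 is 1.37 Å long (0.65).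

Next, look for the top of the climb. By the calculation, the transition state comes at 63% of the stretch of the path in which the bonds change. The climb comes out as a 90.2 kcal/mol barrier in electronic energy above the minimum at the reactant end of the path at B3LYP-D3(BJ)/def2-SVP in the gas phase. On the same geometries, the second method gives a 97.8 kcal/mol barrier in electronic energy above the minimum at the reactant end of the path at ωB97M-V/def2-TZVP//B3LYP-D3(BJ)/def2-SVP in the gas phase. As for the character of that saddle point, judged by how far the bond changes have come, the transition state is late. On the number of stages, the calculation finds that the path runs in one stage.

Beyond the top, the thing to look at is the hydrogen molecule and its distance from the two carbon atoms it has left, along with the gap across the opened ring. Close to the product end, the calculation gives 97% into the stretch of the path in which the bonds change, the electronic energy at B3LYP-D3(BJ)/def2-SVP in the gas phase stands at 72.3 kcal/mol above the minimum at the reactant end of the path; H7-H9 is 0.78 Å long (bond order 0.91), C7-H7 is 2.03 Å long (0.06), C1-O6 is 2.25 Å long (0.07), C9-H9 is 2.21 Å long (0.03).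

That leaves your question about the two bonds from carbon to hydrogen, and here the calculation finds that along the path C9-H9 and C7-H7 change together.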